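`c1ccc([CH:9]2[CH:3]=[CH:6][CH:2]=[CH:1]2)cc1>>c1ccc([C:9]2=[CH:3][CH:6]=[CH:2][CH2:1]2)cc1`

`FC(F)(F)[CH:9]1[CH:3]=[CH:6][CH:2]=[CH:1]1>>FC(F)(F)[C:9]1=[CH:3][CH:6]=[CH:2][CH2:1]1`

Each of the two reactions drawn here, read from left to right, is a [1,5]-sigmatropic hydrogen shift.

The single change between the two structures is the group on C9: the phenyl member carries a phenyl group there, the trifluoromethyl member a trifluoromethyl group. Each reactant is a cyclopentadiene, a ring of five carbons with two double bonds. The ring runs C9, C3, C6, C2, C1 and back to C9, with the double bonds at C3-C6 and C2-C1. C9 is the ring carbon outside those double bonds, and it holds H9 as well as the group. Both reactions change the same bonds. H9-C9 breaks and H9-C1 forms, so the hydrogen passes from C9 to its ring neighbour C1. Around the ring, C3-C6 drops to a single bond and C2-C1 drops to a single bond, while C9-C3 rises to a double bond and C6-C2 rises to a double bond. The changed group stands directly on a reacting atom, the carbon that gives up H9, and it stays bonded to that carbon. Each product is an isomer of its reactant and again a cyclopentadiene: the group sits on C9, now doubly bonded to C3, and C1 is the methylene carbon of the ring, holding the former H9 and its own hydrogen.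

The kind of energy and the level stay the same throughout: electronic energy, at B3LYP-D3(BJ)/def2-SVP; the geometries come from the gas phase for both media; either member's barrier starts from the reactant at its lowest located minimum; at 1.0 kcal/mol or less a gap counts as too close to call. The phenyl member comes to a barrier of 23.0 kcal/mol in the gas phase, the trifluoromethyl member to one of 27.1 kcal/mol: the phenyl member has the lower barrier, by 4.1 kcal/mol. The phenyl member's barrier stands at 22.5 kcal/mol and the trifluoromethyl member's at 27.0 kcal/mol in a conductor-like polarizable continuum model of toluene: the phenyl member has the lower barrier, by 4.5 kcal/mol. The barriers move by -0.5 kcal/mol for the phenyl member and by -0.1 kcal/mol for the trifluoromethyl member between the gas phase and the conductor-like model of toluene; the trifluoromethyl member's barrier less the phenyl member's makes a gap of +4.1 kcal/mol before the change and of +4.5 kcal/mol after, a move of 0.4 kcal/mol. Over 155 counted pairs, made of 114 reactions of this class, a single barrier moves by a median of 0.2 kcal/mol, the gap of a pair by a median of 0.1 kcal/mol, signs left aside; eight of ten gaps stay within 0.3 kcal/mol; among the 61 pairs with a called gap in the gas phase the order is the same in the conductor-like model of toluene for 59, the other way round for none and too close to call for 2; this pair is one of those counted. Should a further pair of this class come up, what the gap is in the gas phase serves as the estimate in the conductor-like model of toluene, and eight of ten stay within 0.3 kcal/mol of that; a barrier by itself moves by 0.2 kcal/mol in the median, at least twice as far as a gap (0.1 kcal/mol); how true the continuum model is lies outside these numbers. This pair's own move of the gap, 0.4 kcal/mol, lies beyond the 0.3 kcal/mol that covers eight cases of ten; the order of the two holds, with the phenyl member the lower in the gas phase as in the conductor-like model of toluene.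

How often such an estimate holds was counted on some computed cases of the class; for further cases it may hold less often.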